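`N[c:9]1[n:6][cH:4][n:1][nH:5]1`

Let us begin with the bonds. C9-C4 forms and C9-N5 breaks; those are the two changes that the drawings show outright. We start from `N[c:9]1[n:6][cH:4][n:1][nH:5]1`, a ring of five atoms in which C9 carries the amino group and is joined to N6 and N5, while C4 lies between N6 and N1. We arrive at `[H]/[N:5]=[N:1]/[C@@H:4]1[N:6]=[C:9]1N`. There C9, C4 and N6 make a ring of three atoms, and N1 and N5 hang from C4 as a chain outside it. N1-N5 rises to a double bond, and the hydrogen stays on N5 throughout. At the saddle point the reacting atoms form a ring of four atoms.

So C9 lets go of one ring neighbour and takes hold of the carbon across the ring. How high is the climb for that exchange? And how much does the answer depend on the level at which we ask? Before any energy goes on the board we fix the convention: what follows is electronic energy at B3LYP-D3(BJ)/def2-SVP in the gas phase wherever nothing else is named, with each barrier counted from the minimum at the reactant end of the path. The saddle point and the minima on both sides come from that level, and every other level is a single point on those same structures.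

For the step as optimised, the calculation gives a barrier in electronic energy above the minimum at the reactant end of the path at B3LYP-D3(BJ)/def2-SVP in the gas phase that comes to 101.4 kcal/mol. The product end lies at a reaction energy of 70.8 kcal/mol in electronic energy between the minima at the two ends of the path at B3LYP-D3(BJ)/def2-SVP in the gas phase.

Now we go along the levels by name. We begin with the closest relative, for which the calculation gives a barrier in electronic energy above the minimum at the reactant end of the path at B3LYP/def2-SVP//B3LYP-D3(BJ)/def2-SVP in the gas phase that comes to 101.3 kcal/mol. As for the shift, set against B3LYP-D3(BJ)/def2-SVP, B3LYP/def2-SVP//B3LYP-D3(BJ)/def2-SVP moves the barrier, counted from the minimum at the reactant end of the path, by 0.1 kcal/mol, which counts as about the same, both in electronic energy in the gas phase.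

What happens when both the functional and the basis set are exchanged? Here the calculation gives a barrier in electronic energy above the minimum at the reactant end of the path at M06-2X/def2-TZVP//B3LYP-D3(BJ)/def2-SVP in the gas phase that comes to 104.2 kcal/mol. Beside our starting value, set against B3LYP-D3(BJ)/def2-SVP, M06-2X/def2-TZVP//B3LYP-D3(BJ)/def2-SVP raises the barrier, counted from the minimum at the reactant end of the path, by 2.9 kcal/mol, both in electronic energy in the gas phase. For the product end this same level gives a reaction energy of 67.0 kcal/mol in electronic energy between the minima at the two ends of the path at M06-2X/def2-TZVP//B3LYP-D3(BJ)/def2-SVP in the gas phase.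

One level remains on our board, and for it the calculation gives a barrier in electronic energy above the minimum at the reactant end of the path at ωB97M-V/def2-TZVP//B3LYP-D3(BJ)/def2-SVP in the gas phase that comes to 103.9 kcal/mol. Its product end lies at a reaction energy of 67.9 kcal/mol in electronic energy between the minima at the two ends of the path at ωB97M-V/def2-TZVP//B3LYP-D3(BJ)/def2-SVP in the gas phase. For the shift of this one, set against B3LYP-D3(BJ)/def2-SVP, ωB97M-V/def2-TZVP//B3LYP-D3(BJ)/def2-SVP raises the barrier, counted from the minimum at the reactant end of the path, by 2.5 kcal/mol, both in electronic energy in the gas phase.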